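`C=C[N:7](C)[CH2:8][N:9](C)[CH3:2]`

Reacting atoms as drawn: N7 carries a vinyl group and a methyl group, N9 carries two methyl groups, one of them labelled C2, and the methylene C8 bridges the two nitrogens: `C=C[N:7](C)[CH2:8][N:9](C)[CH3:2]>>C[N:9]=[CH2:8].C=C[N:7](C)[CH3:2]`. The class of this step gathers steps that start from one molecule, drawn from a public data set and recomputed alike, in each of which, as here, a carbon-nitrogen bond forms, two carbon-nitrogen bonds break and a carbon-nitrogen single bond becomes a double bond. The class takes in which changing bonds share an atom and leaves out all else in a structure; in size the members go up to 10 non-hydrogen atoms.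

Note to self on the reactant, `C=C[N:7](C)[CH2:8][N:9](C)[CH3:2]`: one neutral open-chain molecule with two tertiary amine nitrogens on a single carbon, and that carbon bears two hydrogens beyond them. The nitrogens differ by one group: vinyl on N7 where N9 has a second methyl. The methyl carbon C2 changes nitrogen: C2-N9 breaks and C2-N7 forms. The methylene C8 stays with N9 alone: C8-N7 breaks and C8-N9 rises to a double bond. Each of the four changing bonds shares an atom with two of the others. At the saddle point the reacting atoms C2, N7, C8 and N9 form a ring of four atoms. One molecule gives two neutral ones: the imine `[CH2:8]=[N:9]C`, where N9 now bears one methyl group and the double bond to C8, and `C=C[N:7](C)[CH3:2]`, where N7 bears the vinyl group and two methyl groups.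

Gas phase, electronic energies, barriers from the minimum at the reactant end of the path; the geometries come from B3LYP-D3(BJ)/def2-SVP. 93.9 kcal/mol at B3LYP-D3(BJ)/def2-SVP, 95.6 kcal/mol at ωB97M-V/def2-TZVP: this step's barrier moves by +1.7 kcal/mol between the two. For that change the class's median is +0.1 kcal/mol over 162 steps computed alike; eight of ten lie between -2.4 kcal/mol and +4.5 kcal/mol; this step lies inside that span. A small median move, +0.1 kcal/mol: the allowance is what to mind; what carries over to a next step computed alike is the barrier at B3LYP-D3(BJ)/def2-SVP plus the class's median, with an allowance of 4.4 kcal/mol, as an estimate of the barrier at ωB97M-V/def2-TZVP: it held in eight of ten or more of these steps. Left as it stands, this step's 93.9 kcal/mol at B3LYP-D3(BJ)/def2-SVP lies 1.7 kcal/mol from its barrier at ωB97M-V/def2-TZVP; with the median added the sum reads 94.0 kcal/mol and misses by 1.6 kcal/mol: within the allowance. The 162 steps counted include this step.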